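What sits on the reacting atoms? The step as drawn is `C[SiH:3](C)[C@H:5]1[CH:1]=[CH:4][CH:2]=[C:7]1c1ccoc1>>C[SiH:3](C)[C@@H:1]1[CH:5]=[C:7](c2ccoc2)[CH:2]=[CH:4]1`. The reactant is a cyclopentadiene, a five-membered ring of carbon atoms with one saturated member. That saturated member is C5, and it carries a hydrogen and, through Si3, a dimethylsilyl group. Its two ring neighbours are C1, which carries a hydrogen, and C7, which carries a furyl group joined through a ring carbon of the furan.

Which atoms make up the diene? Reading round the ring from C5, C1 is double-bonded to C4, C4 is singly bonded to C2, and C2 is double-bonded to C7. C7 closes the ring by its single bond to C5. So the furyl group stands on an end of the diene, and Si3 stands on the carbon that bridges the two ends.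

Where does the silicon go? The product has Si3 on C1, and C1 is now the saturated member of the ring. Si3 keeps its hydrogen and its two methyl groups, and it has passed to the ring neighbour that bears no furyl group. C5 is a stereocentre in the reactant, and C1 is one in the product.

What becomes of the diene? In the product it runs through C5, C7, C2 and C4, and C7 is one of its inner carbons. The furyl group has stayed on C7, so it stands at an end of the diene in the reactant and on an inner carbon in the product. Silicon and furyl groups sit on neighbouring carbons in the reactant, and in the product C5 lies between the carbons that bear them.

How high is the pass that carries Si3 from C5 to C1?

Energies are electronic, at B3LYP-D3(BJ)/def2-SVP; the barrier is counted from the minimum at the reactant end of the path; each number in a solvent rests on single points at the gas-phase geometries and is set against the gas phase; 0.5 kcal/mol or less counts as about the same. The calculation finds a barrier of 14.8 kcal/mol in the gas phase. With the conductor-like model, acetonitrile lowers the barrier by 0.6 kcal/mol; toluene lowers it by 0.3 kcal/mol: the second counts as about the same as in the gas phase. With SMD, acetonitrile lowers the barrier by 0.8 kcal/mol; toluene lowers it by 0.4 kcal/mol: the second counts as about the same as in the gas phase. Which of the two continuum models is used, the conductor-like one or SMD, moves the barrier by no more than 0.5 kcal/mol for either solvent.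

By charge is meant the IAO charge. The labelled atoms are, as drawn, Si3 of the dimethylsilyl group and the ring carbons C1, C2, C4, C5 and C7; at them Si3-C1 forms, Si3-C5 breaks, C5-C7 rises to a double bond, C4-C2 rises to a double bond, C1-C4 drops to a single bond and C2-C7 drops to a single bond. The labelled atoms bear about as much charge, whatever its sign, at the transition state as at the reactant end of the path. Of every 100 steps computed alike whose labelled atoms bear about as much charge, signs aside, at the transition state, acetonitrile in the conductor-like model lowers the barrier in 48, leaves it about the same in 35 and raises it in 17: this step is one of the 48 with the lower barrier; in SMD acetonitrile lowers this step's barrier.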